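`Fc1cc(F)cc([CH2:6][OH:3])c1.FC[CH:5]=[O:1]`

The bonds to be made are H6-C5 and H3-O1, and the bonds to be broken are H6-C6 and O3-H3, in the reaction `Fc1cc(F)cc([CH2:6][OH:3])c1.FC[CH:5]=[O:1]>>Fc1cc(F)cc([CH:6]=[O:3])c1.FC[CH2:5][OH:1]`. As drawn, from left to right, this step is an uncatalysed transfer of two hydrogens from an alcohol to a carbonyl group. In the alcohol `[OH:3][CH2:6]c1cc(F)cc(F)c1`, C6 stands on a benzene ring that bears two fluorine atoms, and it holds H6 and the hydroxyl oxygen O3, which in turn holds H3. In its partner `[O:1]=[CH:5]CF`, C5 is doubly bonded to O1 and carries a fluoromethyl group. H6 has to pass from C6 to C5, and H3 has to pass from O3 to O1. As drawn, C6-O3 rises to a double bond and C5-O1 drops to a single bond. The products are the aldehyde `O=Cc1cc(F)cc(F)c1` and the alcohol `OCCF`.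

What is open is where on the path the transition state lies, how high it stands and whether the two breaking bonds change one after the other. The account stays with H6 and H3 from the reactant end of the path to the product end. Unless something else is named, an energy here is an electronic energy at B3LYP-D3(BJ)/def2-SVP in the gas phase and a barrier is counted from the complex of the two partners. The charges are IAO charges and the bond orders are of Wiberg's kind, in the IAO basis.

Look at H6 and H3: the point at 1% of the stretch of the path in which the bonds change has an electronic energy at B3LYP-D3(BJ)/def2-SVP in the gas phase of 10.2 kcal/mol above the complex of the two partners, with 1.88 Å for H6-C5 (bond order 0.06), 1.65 Å for H3-O1 (0.10), 1.11 Å for H6-C6 (0.86), 0.98 Å for O3-H3 (0.77).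

Where does the transition state lie? The transition state lies at 50% of the stretch of the path in which the bonds change. In the calculation the climb to it comes out as a 25.9 kcal/mol barrier at B3LYP-D3(BJ)/def2-SVP in the gas phase, in electronic energy, above the complex of the two partners. Beside it stands a 32.0 kcal/mol barrier at ωB97M-V/def2-TZVP//B3LYP-D3(BJ)/def2-SVP in the gas phase, in electronic energy, above the complex of the two partners.

How far have the forming and breaking bonds come at the transition state? Early or late is judged here by the bond orders: on average the four forming and breaking bonds have come 47% of their way at the transition state (early under 40%, late over 60%), which makes it central; the place on the way, in per cent of the stretch, is a second measure.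

Do H6-C6 and O3-H3 change one after the other or side by side? Along the path H6-C6 and O3-H3 change together. Along the path the bonds change in one stage.

At which place in the stretch does each of the two breaking bonds, H6-C6 and O3-H3, reach the middle of its change? H6-C6 reaches half of its change at 49% of the stretch of the path in which the bonds change, and O3-H3 reaches half of its change at 52% of that stretch. And the two forming bonds, H6-C5 and H3-O1? H6-C5 reaches half of its change at 50% of that stretch, and H3-O1 reaches half of its change at 52% of that stretch.

Turn now to H6-C5 and H3-O1: the point at 75% of the stretch of the path in which the bonds change has an electronic energy at B3LYP-D3(BJ)/def2-SVP in the gas phase of 12.6 kcal/mol above the complex of the two partners, with 1.12 Å for H6-C5 (bond order 0.81), 0.99 Å for H3-O1 (0.71), 1.67 Å for H6-C6 (0.12), 1.48 Å for O3-H3 (0.16). The path goes on beyond the point at 75% of that stretch: the energy there is still 19.3 kcal/mol above the minimum at the product end of the path. For the step as a whole, the calculation gives a -6.7 kcal/mol reaction energy at B3LYP-D3(BJ)/def2-SVP in the gas phase, in electronic energy, between the minima at the two ends of the path.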